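The forecaster had before it two drawn molecules, the list of bonds that change, and the method to be used; it had no geometry of the saddle point, no energy and no bond order. The whole reaction is `C[C:9](=O)[NH2:3].C=[C:6]1N[C:8]1=C>>C=[C:6](N[C:8](=C)[C:9](C)=O)[NH2:3]`. On the names, partner A is `C=[C:6]1N[C:8]1=C`, which bears C6 and C8, and partner B is `C[C:9]([NH2:3])=O`, which bears N3 and C9.

What can be read off the drawing? Partner A is a ring of three atoms, two carbons and a nitrogen, and each ring carbon carries an exocyclic methylene group. Partner B has an amino group and a methyl group on a carbonyl carbon. C9-C8 forms and N3-C6 forms. C6-C8 breaks, which opens the ring, and C9-N3 breaks. The reacting atoms form a ring of four atoms at the transition state, and the product is an open chain.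

How did the forecast run? The forecaster reasoned that the ring bond of the small ring would be weak and polarizable and would give way readily. It reasoned that the carbon-nitrogen bond of the amide should be costly to break, since it was thought to have partial double-bond character. A four-membered arrangement was expected to be tight and unfavourable in orbital terms, so the forecaster judged that the barrier should be demanding yet still reachable by heating. Both breaking bonds were expected to be well stretched at the transition state, and the forecaster thought that C9-N3 would be stretched less than C6-C8. Weighing ring opening against amide cleavage, the forecaster concluded that the transition state would be central.

How high is the climb? On the convention, barriers are counted from the separated molecules; unless something else is named they are given in electronic energy, in the gas phase, at ωB97M-V/def2-TZVP//B3LYP-D3(BJ)/def2-SVP. The saddle point stands for a 61.2 kcal/mol barrier in electronic energy above the separated molecules at ωB97M-V/def2-TZVP//B3LYP-D3(BJ)/def2-SVP in the gas phase. The blind forecast of 48.0 kcal/mol for the barrier in electronic energy above the separated molecules at ωB97M-V/def2-TZVP//B3LYP-D3(BJ)/def2-SVP in the gas phase came out 13.2 kcal/mol too low.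

How long is the ring bond at the top? The optimised path starts with C6-C8 measuring 1.41 Å at the reactant end of the path, and the saddle point has C6-C8 measuring 1.59 Å at the transition state. For this distance, the forecast of 2.10 Å for C6-C8 came out 0.51 Å too long.

What of the amide bond? The calculation finds C9-N3 measuring 1.36 Å at the reactant end of the path and then C9-N3 measuring 1.55 Å at the transition state. The forecast of 1.95 Å for C9-N3 came out 0.40 Å too long.

Where do the two new bonds stand? The same structure shows N3-C6 measuring 1.51 Å and C9-C8 measuring 2.55 Å. At the other end come N3-C6 measuring 1.40 Å at the product end of the path and C9-C8 measuring 1.51 Å.

How far has each bond changed? A word on terms: by bond order is meant the Wiberg bond order in the IAO basis, by charge the IAO charge, at B3LYP-D3(BJ)/def2-SVP. Among the new bonds, the bond order of N3-C6 at the transition state, 0.84, is larger than that of C9-C8, 0.09. In terms of progress, N3-C6 has covered 76% of the way to its product bond order at the transition state, while C9-C8 has covered 9% of the way to its product bond order. For the breaking pair, C6-C8 has covered 34% of the way to its product bond order, and C9-N3 has covered 36% of the way to its product bond order. As for the sequence, along the path C9-C8 lags behind N3-C6, and the path runs in one stage.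

Where on the path does the saddle point lie? Over the set, the four forming and breaking bonds have made 39% of their change in bond order on average at the transition state. On its position, the blind forecast that the transition state would be central does not hold: this is an early transition state.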